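`C=C(C)[CH2:8][NH:5][CH2:2][C:1](N)=O`

Look for C1-H8, C2-C1 and C8-H8, the bonds that have to be made and broken, in this reaction: `C=C(C)[CH2:8][NH:5][CH2:2][C:1](N)=O>>C=C(C)/[CH:8]=[NH+:5]\[CH2-:2].N[CH:1]=O`. A carbon-hydrogen bond forms, a carbon-carbon bond breaks, a carbon-hydrogen bond breaks and a carbon-nitrogen single bond becomes a double bond: this pattern the step shares with the other members of its class, steps that start from one molecule, all from two public data sets, all recomputed at one level. The class takes in which changing bonds share an atom and leaves out all else in a structure; in size the members go up to 10 non-hydrogen atoms.

What are you looking at on the left? You have one molecule, a secondary amine built round N5, which carries one hydrogen and two carbon arms. One arm is the methylene C8, which bears H8 and one other hydrogen. C8 is attached to an alkene carbon that carries a methyl group and a terminal methylene. The other arm is the methylene C2, bonded to C1, and C1 is the carbon of a primary amide, with its oxygen and its amino group. Where does H8 end up? In this step C8-H8 breaks, C2-C1 breaks and C1-H8 forms, and H8 now sits on the amide carbon. How many molecules do you get on the right? You get two. C1, with the former H8, its oxygen and its amino group, is formamide. The other product has a double bond between C8 and N5, a positive formal charge on N5, and a negative formal charge on C2, which stands as a methylene end.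

Measured from the minimum at the reactant end of the path, the two barriers share one level, B3LYP-D3(BJ)/def2-SVP, which also gave geometries and harmonic frequencies; the gas counts as ideal, 1 atm, 298.15 K; in this class one molecule passes through the saddle point. Zero-point energy, thermal enthalpy and entropy all change on the way up; the first two changes, and minus the temperature times the third, make the electronic barrier a free energy of activation. For this step the calculation gives 66.7 kcal/mol in electronic energy and 63.5 kcal/mol in free energy: its correction is -3.2 kcal/mol. The class is counted over 69 steps: their median correction is -6.3 kcal/mol, and four in five of them fall between -7.3 kcal/mol and -4.1 kcal/mol; the step told here lies over that range. With 6.3 kcal/mol taken off, the electronic barrier met the barrier in free energy within 2.2 kcal/mol in at least four of five counted steps; the same serves for a further step of the class. What the median correction gives here, 60.4 kcal/mol, misses the computed 63.5 kcal/mol by 3.1 kcal/mol: outside the margin.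

How often such an estimate holds was counted on some computed cases of the class; for further cases it may hold less often.

On the same geometries the more reliable ωB97M-V/def2-TZVP gives this step an electronic barrier of 74.7 kcal/mol.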